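Let's start with the drawing of the whole reaction: `C[C:4]1=[C:7](c2cccnc2)[N:5](C)[C:9](=[O:2])[C:8]1=O>>C[C:4](/[C:7](c1cccnc1)=[N:5]/C)=[C:8]=O.[C-:9]#[O+:2]`. What sits on the reacting atoms? C4 carries a methyl group. C7, its partner in the ring double bond, carries a six-membered ring with one nitrogen atom. N5 carries a second methyl group and is bonded to both C7 and C9. C9 and C8 stand side by side in the ring, and each holds a carbonyl oxygen; the oxygen on C9 is labelled O2, and the one on C8 has no label. So you are looking at a five-membered ring whose atoms, in order, are C4, C7, N5, C9 and C8.

Now compare the two sides. What has left the ring on the right? C9 and O2 stand alone as carbon monoxide, and for that C9 has to part from both of its ring neighbours. N5-C9 breaks. C9-C8 breaks. That makes two bonds broken, and no new bond forms between atoms that were apart. The other four ring atoms stay linked as an open chain running from N5 through C7 and C4 to C8.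

What do those atoms look like on the right? N5-C7 rises to a double bond, which gives an imine with the methyl group on N5 and the six-membered ring on C7. C4-C7 drops to a single bond. C8-C4 rises to a double bond, and C8 keeps its oxygen, so that end of the chain is a ketene with the methyl group on C4. C9-O2 rises to a triple bond.

How high is the saddle point between these two sides?

Energies are electronic, at B3LYP-D3(BJ)/def2-SVP; the barrier is counted from the minimum at the reactant end of the path; each number in a solvent rests on single points at the gas-phase geometries and is set against the gas phase; 0.5 kcal/mol or less counts as about the same.

The calculation finds a barrier of 50.4 kcal/mol in the gas phase.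

The conductor-like model raises the barrier by 4.9 kcal/mol in acetonitrile and raises it by 2.6 kcal/mol in toluene.

SMD raises the barrier by 6.7 kcal/mol in acetonitrile and raises it by 4.5 kcal/mol in toluene.

Between the conductor-like model and SMD the barrier differs most for toluene: by 1.9 kcal/mol, SMD's being the higher.

By charge is meant the IAO charge.

The labelled atoms are C4, C7, N5, C9 and C8 of the ring as drawn and O2 on C9; at them N5-C9 and C9-C8 break, N5-C7 and C8-C4 rise to double bonds, C4-C7 drops to a single bond and C9-O2 rises to a triple bond.

The labelled atoms bear about as much charge, whatever its sign, at the transition state as at the reactant end of the path.

Of every 100 steps computed alike whose labelled atoms bear about as much charge, signs aside, at the transition state, acetonitrile in the conductor-like model lowers the barrier in 51, leaves it about the same in 33 and raises it in 16: this step is one of the 16 with the higher barrier; in SMD acetonitrile raises this step's barrier.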